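`c1ccc([N+:9](=[CH2:4])[O-:5])cc1.Fc1cc(F)cc([C:8]#[CH:3])c1`

I start with the ring of atoms in which the bonds change. At the saddle point the reacting atoms C4, N9, O5, C3 and C8 form a ring of five atoms. Here is the step as drawn: `c1ccc([N+:9](=[CH2:4])[O-:5])cc1.Fc1cc(F)cc([C:8]#[CH:3])c1>>Fc1cc(F)cc([C:8]2=[CH:3][O:5][N:9](c3ccccc3)[CH2:4]2)c1`. The step drawn here, read from left to right, is a 1,3-dipolar cycloaddition of a nitrone to an alkyne.

I read the left partner. N9 carries a phenyl ring and a formal positive charge. O5 sits on N9 with a formal negative charge. C4 is a methylene end, double-bonded to N9. Now the right partner. C3 is the alkyne carbon with the hydrogen. C8 is the alkyne carbon that carries the ring with two fluorine atoms. Two bonds form: C4-C8 closes one side of the ring, and O5-C3 closes the other. C4-N9 drops to a single bond. C8-C3 is drawn triple on the left and double on the right.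

The saddle point and the minima on both sides were optimised at B3LYP-D3(BJ)/def2-SVP. Every other level here is a single point on those geometries. How high is the barrier at the geometry's own level? What does each other level give? How far does each stand from the geometry's own number? I take them one at a time.

The setting, unless another is named: electronic energy, B3LYP-D3(BJ)/def2-SVP, the gas phase, with a barrier measured from the separated molecules. My starting number from the calculation is a barrier of 5.1 kcal/mol at B3LYP-D3(BJ)/def2-SVP in the gas phase, in electronic energy, above the separated molecules. Now I change the basis set and keep the functional. That single point yields a barrier of 9.3 kcal/mol at B3LYP-D3(BJ)/def2-TZVP//B3LYP-D3(BJ)/def2-SVP in the gas phase, in electronic energy, above the separated molecules. Next I return to the basis set of the geometry and change the functional. Here I find a barrier of 3.5 kcal/mol at PBE0-D3(BJ)/def2-SVP//B3LYP-D3(BJ)/def2-SVP in the gas phase, in electronic energy, above the separated molecules. A third functional on that basis set brings a barrier of 7.6 kcal/mol at ωB97X-D/def2-SVP//B3LYP-D3(BJ)/def2-SVP in the gas phase, in electronic energy, above the separated molecules. The final level changes both functional and basis set, and it comes to a barrier of 9.8 kcal/mol at ωB97M-V/def2-TZVP//B3LYP-D3(BJ)/def2-SVP in the gas phase, in electronic energy, above the separated molecules.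

Now the product side, in the same sequence. I begin with a reaction energy of -56.1 kcal/mol at B3LYP-D3(BJ)/def2-SVP in the gas phase, in electronic energy, between the separate, relaxed molecules of the two sides. The changed basis set gives a reaction energy of -47.6 kcal/mol at B3LYP-D3(BJ)/def2-TZVP//B3LYP-D3(BJ)/def2-SVP in the gas phase, in electronic energy, between the separate, relaxed molecules of the two sides. The next level gives a reaction energy of -64.2 kcal/mol at PBE0-D3(BJ)/def2-SVP//B3LYP-D3(BJ)/def2-SVP in the gas phase, in electronic energy, between the separate, relaxed molecules of the two sides. I note a reaction energy of -61.1 kcal/mol at ωB97X-D/def2-SVP//B3LYP-D3(BJ)/def2-SVP in the gas phase, in electronic energy, between the separate, relaxed molecules of the two sides for the third functional. The final level yields a reaction energy of -54.0 kcal/mol at ωB97M-V/def2-TZVP//B3LYP-D3(BJ)/def2-SVP in the gas phase, in electronic energy, between the separate, relaxed molecules of the two sides.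

Now I set each barrier against the geometry's own level, keeping the sequence. I begin with the basis set: in electronic energy in the gas phase, the change from B3LYP-D3(BJ)/def2-SVP to B3LYP-D3(BJ)/def2-TZVP//B3LYP-D3(BJ)/def2-SVP raises the barrier, counted from the separated molecules, by 4.2 kcal/mol. Then, in electronic energy in the gas phase, the change from B3LYP-D3(BJ)/def2-SVP to PBE0-D3(BJ)/def2-SVP//B3LYP-D3(BJ)/def2-SVP lowers the barrier, counted from the separated molecules, by 1.6 kcal/mol. Next, in electronic energy in the gas phase, the change from B3LYP-D3(BJ)/def2-SVP to ωB97X-D/def2-SVP//B3LYP-D3(BJ)/def2-SVP raises the barrier, counted from the separated molecules, by 2.5 kcal/mol. And for the final level, in electronic energy in the gas phase, the change from B3LYP-D3(BJ)/def2-SVP to ωB97M-V/def2-TZVP//B3LYP-D3(BJ)/def2-SVP raises the barrier, counted from the separated molecules, by 4.7 kcal/mol.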